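For `C/[C:5](=[CH:6]/[CH:2]=O)[NH:1]O>>C[C:5]#[CH:6].O=[CH:2][NH:1]O`, with N1-C2 to be made and C2-C6 and N1-C5 to be broken, how high is the barrier, and how far is it corrected? The steps classed with this one are steps that start from one molecule, taken from a public data set and computed anew; they share one pattern of bonds with it: a carbon-nitrogen bond forms, a carbon-carbon bond breaks, a carbon-nitrogen bond breaks and a carbon-carbon double bond becomes a triple bond. Membership goes by the changing bonds and by which of them share an atom, not by what else the molecule bears; the largest member has 10 non-hydrogen atoms.

The reactant is a single open-chain molecule, an unsaturated aldehyde. A double bond joins C5 and C6. C5 bears a methyl group and the nitrogen N1, and N1 carries one hydrogen and a hydroxyl group. C6 bears one hydrogen and the aldehyde carbon C2, which carries a hydrogen and a doubly bonded oxygen. N1 and C2 are linked in the reactant through C5 and C6 alone. In the step the new bond N1-C2 forms, C2-C6 breaks and N1-C5 breaks, while C5-C6 rises to a triple bond. At the saddle point N1, C2, C6 and C5 make up a ring of four atoms. The products are two molecules: propyne, in which C5 bears the methyl group and C6 a hydrogen, and a formamide with a hydroxyl group on its nitrogen, in which C2 now bears N1.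

Both barriers count from the minimum at the reactant end of the path, at B3LYP-D3(BJ)/def2-SVP in the gas phase, with geometries and harmonic frequencies of that level; in this class one molecule passes through the saddle point. Zero-point energy is what a molecule's vibrations keep at absolute zero; a barrier takes in its change from starting point to saddle point. For this step the calculation gives 87.4 kcal/mol in electronic energy and 84.9 kcal/mol with zero-point energy: its correction is -2.5 kcal/mol. Four in five of 50 counted steps of the class show a correction from -3.8 kcal/mol to -2.2 kcal/mol, median -2.8 kcal/mol; this step's correction lies inside that range. The rule to carry over: electronic barrier less 2.8 kcal/mol gives the barrier with zero-point energy, within 1.0 kcal/mol for at least four in five counted steps. What the median correction gives here, 84.6 kcal/mol, misses the computed 84.9 kcal/mol by 0.3 kcal/mol: inside the margin.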